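`F[Si:5](F)(F)[CH2:6]/[CH:4]=[CH:9]/C1CCC1`

Three fluorines sit on the silicon atom Si5, and Si5 sits on the methylene carbon C6. C6 is joined to C4, C4 carries a double bond to C9, and C9 bears a four-membered carbon ring. The reaction as drawn is `F[Si:5](F)(F)[CH2:6]/[CH:4]=[CH:9]/C1CCC1>>F[Si:5](F)(F)[C@H:9](C1CCC1)[CH:4]=[CH2:6]`.

The step drawn here, read from left to right, is a 1,3-silyl shift of an allylsilane.

Which bonds must change? Si5-C9 forms and Si5-C6 breaks. In the drawing, C6-C4 rises to a double bond and C4-C9 drops to a single bond. C9 now holds the silicon group, the four-membered ring and one hydrogen, while C6 has become the methylene end of a vinyl group. The ring itself stands intact on both sides of the arrow, and C4 has no bond to silicon in either drawing.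

How high does this step stand? The saddle point and the minima on both sides were optimised at B3LYP-D3(BJ)/def2-SVP, and that is the geometry's own level. One convention comes in here: read every energy as electronic energy at B3LYP-D3(BJ)/def2-SVP in the gas phase unless the sentence names something else, and every barrier as measured from the reactant at its lowest located minimum. For this step, the calculation finds a 45.9 kcal/mol barrier in electronic energy above the reactant at its lowest located minimum at B3LYP-D3(BJ)/def2-SVP in the gas phase.

What do other levels say of these structures? A single-point calculation on them yields a 44.5 kcal/mol barrier in electronic energy above the reactant at its lowest located minimum at M06-2X/6-31G(d)//B3LYP-D3(BJ)/def2-SVP in the gas phase. A further single-point calculation on them yields a 46.6 kcal/mol barrier in electronic energy above the reactant at its lowest located minimum at ωB97M-V/def2-TZVP//B3LYP-D3(BJ)/def2-SVP in the gas phase.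

And what separates the two ends of the path? At the geometry's own level, the step has a 1.8 kcal/mol reaction energy in electronic energy between the reactant and the product, each at its lowest located minimum at B3LYP-D3(BJ)/def2-SVP in the gas phase. The first single-point calculation assigns it a 1.9 kcal/mol reaction energy in electronic energy between the reactant and the product, each at its lowest located minimum at M06-2X/6-31G(d)//B3LYP-D3(BJ)/def2-SVP in the gas phase. The second assigns it a 2.8 kcal/mol reaction energy in electronic energy between the reactant and the product, each at its lowest located minimum at ωB97M-V/def2-TZVP//B3LYP-D3(BJ)/def2-SVP in the gas phase.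

How large is the difference in the barrier when each of these levels is set against the geometry's own? Taking the levels in the same order, from B3LYP-D3(BJ)/def2-SVP to M06-2X/6-31G(d)//B3LYP-D3(BJ)/def2-SVP the barrier, counted from the reactant at its lowest located minimum, falls by 1.4 kcal/mol; both barriers are in electronic energy in the gas phase. Turning to the remaining level, from B3LYP-D3(BJ)/def2-SVP to ωB97M-V/def2-TZVP//B3LYP-D3(BJ)/def2-SVP the barrier, counted from the reactant at its lowest located minimum, moves by 0.7 kcal/mol, which counts as about the same; both barriers are in electronic energy in the gas phase.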